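Question: how does the addition of `[H]/N=C\O` across the amide bond of `CNC=O` to give `CNN[C@H](O)C=O` run along its path, and how high is the barrier?

Start with the groups on the reacting atoms, as drawn in `[H]/[N:2]=[CH:7]\O.C[NH:5][CH:3]=O>>C[NH:5][NH:2][C@H:7](O)[CH:3]=O`. N5 carries a methyl group and a hydrogen and is joined to C3, the carbon of a formyl group. In the other partner, C7 carries a hydroxyl group and a hydrogen and is doubly bonded to N2, which bears one hydrogen. In the product the formyl carbon sits on C7, and the methyl-bearing nitrogen sits on N2. So C3-C7 forms, N5-N2 forms, N5-C3 breaks, and C7-N2 drops to a single bond. The four reacting atoms make up a ring of four atoms at the transition state.

What would one expect from the structures alone? The forecaster reasoned that the new bonds pair nitrogen with nitrogen and carbon with carbon, so that the polarity of the partners should give no help. It therefore expected a very high barrier. The forecaster argued that N5-C3 should be the last bond to give way, since nothing would pay for its loss until the new bonds are made. The forecaster thought that C3-C7 would develop first, because that contact should be the least repulsive one. With the carbon-carbon bond advanced and the amide bond still intact at the saddle point, the transition state was expected to be late. The forecaster pictured the rupture of N5-C3 and the closing of the nitrogen-nitrogen bond as a separate motion beyond the saddle point, so that the path would run in two stages.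

Now the calculation. On conventions, barriers are counted from the complex of the two partners; unless something else is named they are given in electronic energy, in the gas phase, at B3LYP-D3(BJ)/def2-SVP; in addition, the charges are IAO charges and the bond orders are of Wiberg's kind, in the IAO basis.

Look at the four-membered arrangement on the reactant side of the summit, where the two new contacts and the amide bond can be set side by side: 26% into the stretch of the path in which the bonds change, the electronic energy at B3LYP-D3(BJ)/def2-SVP in the gas phase stands at 84.4 kcal/mol above the complex of the two partners; C3-C7 is 1.92 Å long (bond order 0.31), N5-N2 is 2.11 Å long (0.17), N5-C3 is 1.51 Å long (0.90).

The top of the path comes next. The climb comes out as a 92.0 kcal/mol barrier in electronic energy above the complex of the two partners at B3LYP-D3(BJ)/def2-SVP in the gas phase. A second level on the same geometry yields a 94.2 kcal/mol barrier in electronic energy above the complex of the two partners at ωB97M-V/def2-TZVP//B3LYP-D3(BJ)/def2-SVP in the gas phase. On the height, the blind forecast of 62.0 kcal/mol for the barrier in electronic energy above the complex of the two partners at B3LYP-D3(BJ)/def2-SVP in the gas phase lies 30.0 kcal/mol under the calculated value.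

Where does the summit lie among the bond changes? The blind forecast that the transition state would be late does not hold: judged by how far the bond changes have come, the transition state is central.

Do the bonds change one after the other? The forecast that C3-C7 would change before N5-C3 along the path holds: along the path N5-C3 lags behind C3-C7.

Then the shape of the path as a whole: the forecast that the path would run in two stages does not hold: the path has a single stage.

What remains is the product end of the stretch, where the thing to look at is the old amide bond beside the two new bonds: 99% into the stretch of the path in which the bonds change, the electronic energy at B3LYP-D3(BJ)/def2-SVP in the gas phase stands at 46.8 kcal/mol above the complex of the two partners; C3-C7 is 1.55 Å long (bond order 0.92), N5-N2 is 1.42 Å long (1.01), N5-C3 is 2.17 Å long (0.19).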